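In `CN(C)[C:9](=[CH2:3])[O:6][CH2:8]/[CH:2]=[CH:5]/CO` the carbon C9 bears a dimethylamino group, the methylene end C3 and the oxygen O6. O6 is tied to the methylene C8, which is followed by the alkene carbons C2 and C5, and C5 carries a hydroxymethyl group. Counted along the chain, C3, C9, O6, C8, C2 and C5 stand in a row of six atoms.

Which bonds must change to reach `CN(C)[C:9]([CH2:3][C@@H:5](CO)[CH:2]=[CH2:8])=[O:6]`? C3-C5 forms and O6-C8 breaks. C9-O6 rises to a double bond and so does C8-C2, while C3-C9 drops to a single bond, and C2-C5 drops to a single bond as well. C5 becomes a stereocentre that holds the hydroxymethyl group, the vinyl group and the chain to the amide.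

What shape does the saddle point take? In the optimised structure the reacting atoms form a ring of six atoms, a chair. The saddle point and the minima on both sides were optimised at B3LYP-D3(BJ)/def2-SVP in the gas phase; each further level is a single point on those geometries.

How high is the barrier, and how does the number differ between these levels? One convention comes before any answer: energies are given in electronic energy at B3LYP-D3(BJ)/def2-SVP in the gas phase, unless something else is named, and a barrier is counted from the reactant at its lowest located minimum.

What does a change of basis set alone do? By the calculation, set against B3LYP-D3(BJ)/def2-SVP, B3LYP-D3(BJ)/6-31G(d)//B3LYP-D3(BJ)/def2-SVP moves the barrier, counted from the reactant at its lowest located minimum, by 0.3 kcal/mol, which counts as about the same, both in electronic energy in the gas phase.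

What does the step to another name with the same basis set do? Here, set against B3LYP-D3(BJ)/def2-SVP, PBE0-D3(BJ)/def2-SVP//B3LYP-D3(BJ)/def2-SVP raises the barrier, counted from the reactant at its lowest located minimum, by 1.8 kcal/mol, both in electronic energy in the gas phase.

What of the two levels with the triple-zeta basis? For one of them, set against B3LYP-D3(BJ)/def2-SVP, M06-2X/def2-TZVP//B3LYP-D3(BJ)/def2-SVP raises the barrier, counted from the reactant at its lowest located minimum, by 5.7 kcal/mol, both in electronic energy in the gas phase. For the other, set against B3LYP-D3(BJ)/def2-SVP, ωB97M-V/def2-TZVP//B3LYP-D3(BJ)/def2-SVP raises the barrier, counted from the reactant at its lowest located minimum, by 4.8 kcal/mol, both in electronic energy in the gas phase.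

What are the barriers themselves? At the geometry's own level the step has a barrier of 19.7 kcal/mol in electronic energy above the reactant at its lowest located minimum at B3LYP-D3(BJ)/def2-SVP in the gas phase. The single points then yield a barrier of 19.3 kcal/mol in electronic energy above the reactant at its lowest located minimum at B3LYP-D3(BJ)/6-31G(d)//B3LYP-D3(BJ)/def2-SVP in the gas phase. Next comes a barrier of 21.5 kcal/mol in electronic energy above the reactant at its lowest located minimum at PBE0-D3(BJ)/def2-SVP//B3LYP-D3(BJ)/def2-SVP in the gas phase. After it stands a barrier of 25.3 kcal/mol in electronic energy above the reactant at its lowest located minimum at M06-2X/def2-TZVP//B3LYP-D3(BJ)/def2-SVP in the gas phase. The row closes with a barrier of 24.5 kcal/mol in electronic energy above the reactant at its lowest located minimum at ωB97M-V/def2-TZVP//B3LYP-D3(BJ)/def2-SVP in the gas phase.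

Where does the product lie against the reactant? The geometry's own level finds a reaction energy in electronic energy between the separate, relaxed molecules of the two sides at B3LYP-D3(BJ)/def2-SVP in the gas phase that comes to -35.2 kcal/mol. The other basis set returns a reaction energy in electronic energy between the separate, relaxed molecules of the two sides at B3LYP-D3(BJ)/6-31G(d)//B3LYP-D3(BJ)/def2-SVP in the gas phase that comes to -34.8 kcal/mol. Then there is a reaction energy in electronic energy between the separate, relaxed molecules of the two sides at PBE0-D3(BJ)/def2-SVP//B3LYP-D3(BJ)/def2-SVP in the gas phase that comes to -37.6 kcal/mol. The two remaining single points yield a reaction energy in electronic energy between the separate, relaxed molecules of the two sides at M06-2X/def2-TZVP//B3LYP-D3(BJ)/def2-SVP in the gas phase that comes to -33.7 kcal/mol and a reaction energy in electronic energy between the separate, relaxed molecules of the two sides at ωB97M-V/def2-TZVP//B3LYP-D3(BJ)/def2-SVP in the gas phase that comes to -35.9 kcal/mol.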